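Problem. Take the rearrangement `C[CH:6](C)[N+:7](C)(CN)[O-:5]>>C[CH:6](C)[O:5][N:7](C)CN`, in which an isopropyl group on an amine oxide is found on oxygen in the product. How high is the barrier, and what are the lengths of the two changing bonds at the transition state? For the convention, energies are given in electronic energy at B3LYP-D3/TZVP in the gas phase, unless something else is named, and a barrier is counted from the reactant as the data set optimised it on its own. The energies are the RGD1 data set's own, at B3LYP-D3/TZVP; the set assigned the saddle point to this reaction with a trained classifier and reports no path followed from it at a DFT level; bond orders and charges are ours, at B3LYP-D3(BJ)/def2-SVP on the data set's geometries.

Solution. Read the reactant `C[CH:6](C)[N+:7](C)([O-:5])CN` as drawn. N7 carries a formal positive charge and has four neighbours: the oxide oxygen O5 with its formal negative charge, the isopropyl carbon C6, a methyl group and an aminomethyl group. In the product `C[CH:6](C)[O:5][N:7](C)CN` N7 is neutral with three neighbours, and O5 sits between N7 and C6. The methyl and aminomethyl groups are on N7 on both sides, and O5 and N7 are bonded to each other on both sides.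

Which bonds change? Comparing the two drawings leaves two: C6-N7 breaks and C6-O5 forms. The isopropyl carbon changes its partner from nitrogen to the oxygen next door.

What kind of transition state does that make? The reacting atoms are C6, N7 and O5, and each is bonded or partly bonded to the other two, so they form a ring of three atoms. How close does C6 sit to each of its two partners in that ring? The calculation gives lengths of 2.01 Å for C6-O5 and 1.96 Å for C6-N7 at the transition state.

How much bonding is there at those distances? A note on terms: by bond order is meant the Wiberg bond order in the IAO basis, by charge the IAO charge, at B3LYP-D3(BJ)/def2-SVP on the data set's geometries. The calculation gives a C6-O5 bond order of 0.36 at the transition state and a C6-N7 bond order of 0.39. Put as shares of each bond's own change: C6-O5 stands at 35% of its change in bond order, and C6-N7 stands at 56% of its change in bond order. Where does the saddle point stand between the two sides? The calculation says that the saddle point is central.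

How high is the climb when one carbon holds two partial bonds in a three-membered ring? The calculation gives a 59.0 kcal/mol barrier in electronic energy at B3LYP-D3/TZVP in the gas phase (above the reactant as the data set optimised it on its own).

Where does the product lie in energy against the charge-separated reactant? The calculation gives a reaction energy in electronic energy at B3LYP-D3/TZVP in the gas phase (between the molecules of the two sides, each as the data set optimised it on its own) that comes to -13.5 kcal/mol.

And the way back, from the alkoxyamine to the amine oxide? For that direction the calculation gives a reverse barrier in electronic energy at B3LYP-D3/TZVP in the gas phase (above the product as the data set optimised it on its own) that comes to 72.6 kcal/mol.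

The answer: a barrier of 59.0 kcal/mol in electronic energy at B3LYP-D3/TZVP in the gas phase (above the reactant as the data set optimised it on its own); C6-O5 at 2.01 Å and C6-N7 at 1.96 Å at the transition state.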